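Start with the drawing: `COC(=O)[C:1]1=[CH:8][C@H:2]2C[C@@H](c3ccoc3)[C@@H:3]1[O:7][C:9]2=O>>COC(=O)[C:1]1=[CH:3][C@H](c2ccoc2)C[CH:2]=[CH:8]1.O=[C:9]=[O:7]`. The ester group sits on C1, and C1 is joined by a double bond to C8. C3, the ring carbon next to C1, carries the lactone oxygen O7, and the furyl group stands on the carbon next to C3. C2 carries the carbonyl carbon C9 of the same lactone, and a methylene group stands next to C2. Comparing the two sides, C2-C9 and C3-O7 break. C8-C1 drops to a single bond, C2-C8 and C1-C3 each rise to a double bond, and O7-C9 rises to a double bond in the departing carbon dioxide.

The step drawn here, read from left to right, is a retro-Diels-Alder loss of carbon dioxide from the bicyclic adduct of a 2-pyrone and an alkene.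

The forecaster reasoned that the ester group on C1 would stabilise the forming pi system at the transition state. It expected the opening of the bicyclic skeleton to lower the barrier as well. The forecaster argued that the gain of conjugation would favour the forward direction, and that carbon dioxide was an exceptionally stable fragment. The forecaster expected a barrier eased by these effects, and it expected a clearly downhill reaction energy.

Before any number, note that what follows is electronic energy at ωB97M-V/def2-TZVP on geometries from B3LYP-D3(BJ)/def2-SVP in the gas phase wherever nothing else is named, with each barrier counted from the reactant at its lowest located minimum. The calculation gives a barrier of 39.3 kcal/mol in electronic energy above the reactant at its lowest located minimum at ωB97M-V/def2-TZVP//B3LYP-D3(BJ)/def2-SVP in the gas phase. The blind forecast of 28.0 kcal/mol for the barrier in electronic energy above the reactant at its lowest located minimum at ωB97M-V/def2-TZVP//B3LYP-D3(BJ)/def2-SVP in the gas phase came out 11.3 kcal/mol too low.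

That figure is bare electronic energy, and other kinds of energy stand beside it. Zero-point energy comes in with a barrier of 36.6 kcal/mol in electronic energy with zero-point energy above the reactant at its lowest located minimum at ωB97M-V/def2-TZVP//B3LYP-D3(BJ)/def2-SVP in the gas phase. The enthalpy of activation is the heat a molecule must take up at constant pressure to pass from the reactant to the saddle point. For enthalpy, the step shows a barrier of 37.1 kcal/mol in enthalpy above the reactant at its lowest located minimum at ωB97M-V/def2-TZVP//B3LYP-D3(BJ)/def2-SVP in the gas phase. Free energy in the harmonic treatment brings a barrier of 35.8 kcal/mol in free energy (harmonic, 1 atm) above the reactant at its lowest located minimum at ωB97M-V/def2-TZVP//B3LYP-D3(BJ)/def2-SVP in the gas phase. Changing the standard state leaves a barrier of 35.8 kcal/mol in free energy (harmonic, 1 M) above the reactant at its lowest located minimum at ωB97M-V/def2-TZVP//B3LYP-D3(BJ)/def2-SVP in the gas phase. Low modes handled after Grimme give a barrier of 36.0 kcal/mol in free energy (low modes after Grimme, 1 atm) above the reactant at its lowest located minimum at ωB97M-V/def2-TZVP//B3LYP-D3(BJ)/def2-SVP in the gas phase. The standard-state change then gives a barrier of 36.0 kcal/mol in free energy (low modes after Grimme, 1 M) above the reactant at its lowest located minimum at ωB97M-V/def2-TZVP//B3LYP-D3(BJ)/def2-SVP in the gas phase.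

Turning to the level of theory, on the geometries optimised at B3LYP-D3(BJ)/def2-SVP, the saddle point's and those of the minima on both sides, the barrier in electronic energy above the reactant at its lowest located minimum in the gas phase comes to 33.0 kcal/mol at B3LYP-D3(BJ)/def2-SVP, 39.3 kcal/mol at M06-2X/6-311+G(d,p), 41.5 kcal/mol at M06-2X/6-31G(d) and 39.3 kcal/mol at ωB97M-V/def2-TZVP. Set against B3LYP-D3(BJ)/def2-SVP, M06-2X/6-311+G(d,p)//B3LYP-D3(BJ)/def2-SVP raises the barrier, counted from the reactant at its lowest located minimum, by 6.3 kcal/mol, both in electronic energy in the gas phase. Set against B3LYP-D3(BJ)/def2-SVP, M06-2X/6-31G(d)//B3LYP-D3(BJ)/def2-SVP raises the barrier, counted from the reactant at its lowest located minimum, by 8.5 kcal/mol, both in electronic energy in the gas phase.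

A continuum solvent enters last. For one solvent, going from the gas phase to a conductor-like polarizable continuum model of acetonitrile at B3LYP-D3(BJ)/def2-SVP, in electronic energy, moves the barrier, counted from the reactant at its lowest located minimum, by 0.8 kcal/mol, which counts as about the same, and going from the gas phase to the SMD (solvation model based on density) continuum model of acetonitrile at B3LYP-D3(BJ)/def2-SVP, in electronic energy, moves the barrier, counted from the reactant at its lowest located minimum, by 0.5 kcal/mol, which counts as about the same. For the other, going from the gas phase to a conductor-like polarizable continuum model of toluene at B3LYP-D3(BJ)/def2-SVP, in electronic energy, moves the barrier, counted from the reactant at its lowest located minimum, by 0.4 kcal/mol, which counts as about the same, and going from the gas phase to the SMD (solvation model based on density) continuum model of toluene at B3LYP-D3(BJ)/def2-SVP, in electronic energy, moves the barrier, counted from the reactant at its lowest located minimum, by 0.2 kcal/mol, which counts as about the same.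

Where the step leads is the last question. The path ends with a reaction energy in electronic energy between the minima at the two ends of the path at ωB97M-V/def2-TZVP//B3LYP-D3(BJ)/def2-SVP in the gas phase that comes to -3.9 kcal/mol. The step has a reaction energy in electronic energy between the minima at the two ends of the path at B3LYP-D3(BJ)/def2-SVP in the gas phase that comes to -6.6 kcal/mol. It also has a reaction energy in electronic energy between the separate, relaxed molecules of the two sides at ωB97M-V/def2-TZVP//B3LYP-D3(BJ)/def2-SVP in the gas phase that comes to -0.3 kcal/mol. On the energy of the whole step, the blind forecast of -15.0 kcal/mol for the reaction energy in electronic energy between the separate, relaxed molecules of the two sides at ωB97M-V/def2-TZVP//B3LYP-D3(BJ)/def2-SVP in the gas phase came out 14.7 kcal/mol too low.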